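`[H]/N=C/[C:6](C)=[N:2]\[C:1](=O)[CH3:9]`

Take the ring of four reacting atoms at the saddle point, C1, N2, C6 and C9, and place it in the reaction as drawn: `[H]/N=C/[C:6](C)=[N:2]\[C:1](=O)[CH3:9]>>[H]/N=C/[C:6](C)([N:2]=[C:1]=O)[CH3:9]`. In this step a carbon-carbon bond forms, a carbon-carbon bond breaks, a carbon-nitrogen single bond becomes a double bond and a carbon-nitrogen double bond becomes a single bond; the steps of its class, steps that start from one molecule, taken from two public data sets and computed anew, all share this pattern of bonds between the same elements. The class takes in which changing bonds share an atom and leaves out all else in a structure; in size the members go up to 10 non-hydrogen atoms.

What do you have on the left? You have one open-chain molecule, neutral as drawn, with no formal charge on any atom. Start your reading at C6. This carbon carries a methyl group, the carbon of a separate imine group whose nitrogen bears a hydrogen, and a double bond to N2. Where does N2 lead? It has two neighbours, C6 and C1, and its bond to C1 is drawn single. C1 is a carbonyl carbon: it bears an oxygen by a double bond, N2 by a single bond, and the methyl carbon C9. You are looking at an imine with an acetyl group on its nitrogen.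

Which bonds change? C9-C1 breaks and C9-C6 forms. C1-N2 rises to a double bond, and C6-N2 drops to a single bond. What is new on the right? C6 now bears two methyl groups, and all four of its bonds are single. C1 now has two neighbours, N2 and the oxygen, each joined by a double bond, and that makes an isocyanate group on C6.

The two barriers are taken from the minimum at the reactant end of the path; one level serves throughout, B3LYP-D3(BJ)/def2-SVP, for geometries and harmonic frequencies too; free energies are for an ideal gas at 1 atm, 298.15 K; in this class one molecule passes through the saddle point. A Gibbs free energy of activation adds to the electronic barrier the changes in zero-point energy, thermal enthalpy and, times minus the temperature, entropy. This step's barrier is 76.2 kcal/mol in electronic energy and 74.6 kcal/mol in free energy: a correction of -1.6 kcal/mol. Counted over 139 of the class's steps, the correction has a median of -2.2 kcal/mol; the middle four fifths reach from -4.0 kcal/mol to -0.6 kcal/mol; the step told here lies inside that range. An estimate for a further step of the class: its electronic barrier with 2.2 kcal/mol taken off, give or take 1.8 kcal/mol; at least four counted steps in five bear that out. What the median correction gives here, 74.0 kcal/mol, misses the computed 74.6 kcal/mol by 0.6 kcal/mol: inside the margin.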